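The two reactants are `N=[C:8]=[CH2:6]` and `C=[CH:7][C:9]#[CH:5]`. In the first, C8 is the central carbon of a cumulated unit, doubly bonded as drawn to a nitrogen that carries one hydrogen and to the methylene carbon C6. In the second, C7 is a vinyl carbon that bears H7, a terminal methylene group and the alkyne carbon C9. C9 is triply bonded as drawn to C5, which carries one hydrogen.

The product is a single molecule, `[H]/N=[C:8](/[CH:5]=[C:9]=[C:7]=C)[CH3:6]`. Set beside the reactants, it shows what has to change. C8-C5 forms and C6-H7 forms, while C7-H7 breaks. C6-C8 drops to a single bond, so that C6 is a methyl carbon in the product, and C9-C7 rises to a double bond. The carbon-nitrogen double bond remains, and the four carbons of the second reactant stand as a chain of three cumulated double bonds. The reacting atoms C8, C5, C9, C7, H7 and C6 form a ring of six at the transition state.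

What would one expect from these structures alone? The forecaster reasoned that the alkyne terminus would bond to the central carbon of the cumulated unit as its electrophilic site. It reasoned that the hydrogen would be drawn to the methylene end only as negative charge collected there. The forecaster therefore expected the carbon-carbon bond to be further along than the new bond to hydrogen, with the hydrogen still only partly removed from its vinyl carbon. On the barrier, the forecaster argued that a strong vinylic bond to hydrogen must break. It thought that the cumulated product chain would return too little of the new bonding at the transition state, so the barrier should stand above that of ordinary hydrogen transfers of this type.

The geometry comes next. The calculation gives C6-H7 at 1.66 Å and C8-C5 at 1.97 Å and C7-H7 at 1.21 Å at the transition state. For the new bond to hydrogen, the forecast of 1.45 Å for C6-H7 came out 0.21 Å too short. For the carbon-carbon contact, the forecast of 2.05 Å for C8-C5 came out 0.08 Å too long, which counts as a hit.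

Lengths of different kinds of bond are hard to set against each other, and bond orders offer a common scale; charges are IAO charges and bond orders are Wiberg bond orders in the IAO basis, at B3LYP-D3(BJ)/def2-SVP on the data set's geometries. On how far each has come: C6-H7 stands at 29% of its change in bond order at the transition state, and C8-C5 stands at 43% of its change in bond order. For the bond that breaks, C7-H7 stands at 31% of its change in bond order. For the two bonds to the hydrogen, C7-H7 and C6-H7 are about equally far along at the transition state. On the two forming bonds: the blind forecast that C8-C5 would be further along than C6-H7 at the transition state has the numbers leaning in its favour: they put C8-C5 ahead, though not by enough on every measure for a firm call. What charge sits on the methylene end and on its neighbour? The calculation gives C6 with a charge of -0.42 e at the transition state and C8 with a charge of 0.19 e. As to the position of the transition state, the saddle point is early.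

The energies need their convention: the level is B3LYP-D3/TZVP in the gas phase and the energies are given in electronic energy, unless something else is named; a barrier is counted from the separate reactants, each as the data set optimised it on its own. The energies are the RGD1 data set's own, at B3LYP-D3/TZVP; the set assigned the saddle point to this reaction with a trained classifier and reports no path followed from it at a DFT level; bond orders and charges are ours, at B3LYP-D3(BJ)/def2-SVP on the data set's geometries. The calculation gives a barrier of 42.4 kcal/mol in electronic energy at B3LYP-D3/TZVP in the gas phase (above the separate reactants, each as the data set optimised it on its own). On that height, the blind forecast of 38.0 kcal/mol for the barrier in electronic energy at B3LYP-D3/TZVP in the gas phase (above the separate reactants, each as the data set optimised it on its own) came out 4.4 kcal/mol too low. Comparing the two sides, the calculation gives a reaction energy of -29.9 kcal/mol in electronic energy at B3LYP-D3/TZVP in the gas phase (between the molecules of the two sides, each as the data set optimised it on its own). For the back reaction it gives a 72.3 kcal/mol reverse barrier in electronic energy at B3LYP-D3/TZVP in the gas phase (above the product as the data set optimised it on its own).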